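In `[CH:6]#[N+:1][CH2-:7]` a methylene end, C7, bears the formal negative charge and is joined through the positively charged N1 to the terminal carbon C6. In `COC(=O)C1=CC(=O)[CH:4]=[CH:9]C1=O` the double bond C9-C4 carries only hydrogens, and each of its carbons stands next to a ring carbonyl group; the ester group sits on the other double bond of the six-membered ring. In the product `COC(=O)C1=CC(=O)[C@@H:4]2[CH2:7][N:1]=[CH:6][C@@H:9]2C1=O` the bonds C6-C9 and C7-C4 are new bonds, C9-C4 drops to a single bond, and a five-membered ring is fused onto the six-membered one.

The forecaster reasoned that the filled frontier orbital of the ylide lies very high and that the double bond between two carbonyl groups is a very low-lying acceptor. From this pairing it expected a low positive barrier. For the reaction energy the forecaster argued that one alkene pi bond and a weak triple bond would be traded for two carbon-carbon sigma bonds and an imine double bond, so a strongly negative value was expected.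

A convention comes before any energy: unless something else is named, an energy here is an electronic energy at ωB97M-V/def2-TZVP on geometries from B3LYP-D3(BJ)/def2-SVP in the gas phase, and a barrier is counted from the separated molecules. For the saddle point the calculation finds a -4.3 kcal/mol barrier in electronic energy above the separated molecules at ωB97M-V/def2-TZVP//B3LYP-D3(BJ)/def2-SVP in the gas phase. On the height of the step: the blind forecast of 6.0 kcal/mol for the barrier in electronic energy above the separated molecules at ωB97M-V/def2-TZVP//B3LYP-D3(BJ)/def2-SVP in the gas phase lies 10.3 kcal/mol over the calculated value. The product side closes with a -72.8 kcal/mol reaction energy in electronic energy between the separate, relaxed molecules of the two sides at ωB97M-V/def2-TZVP//B3LYP-D3(BJ)/def2-SVP in the gas phase. The blind forecast of -55.0 kcal/mol for the reaction energy in electronic energy between the separate, relaxed molecules of the two sides at ωB97M-V/def2-TZVP//B3LYP-D3(BJ)/def2-SVP in the gas phase lies 17.8 kcal/mol over the calculated value.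

The same saddle point can be quoted in other kinds of energy. With vibrations included, going from electronic energy to electronic energy with zero-point energy at B3LYP-D3(BJ)/def2-SVP in the gas phase raises the barrier, counted from the separated molecules, by 1.3 kcal/mol. As for the thermal correction, going from electronic energy to enthalpy at B3LYP-D3(BJ)/def2-SVP in the gas phase moves the barrier, counted from the separated molecules, by 0.8 kcal/mol, which counts as about the same. The free energy changes the sign, with a 9.0 kcal/mol barrier in free energy (harmonic, 1 atm) above the separated molecules at ωB97M-V/def2-TZVP//B3LYP-D3(BJ)/def2-SVP in the gas phase. Treating the low modes differently gives a 9.5 kcal/mol barrier in free energy (low modes after Grimme, 1 atm) above the separated molecules at ωB97M-V/def2-TZVP//B3LYP-D3(BJ)/def2-SVP in the gas phase. The standard state of a free energy fixes the concentration or pressure at which every species is counted, and for dissolved species the usual choice is one mole per litre. Referred to that concentration, the computed value is a 7.6 kcal/mol barrier in free energy (low modes after Grimme, 1 M) above the separated molecules at ωB97M-V/def2-TZVP//B3LYP-D3(BJ)/def2-SVP in the gas phase.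

The remaining choice is the starting point of the count. The two partners form a complex on the way to the saddle point, and from it the climb is a 3.5 kcal/mol barrier in electronic energy above the complex of the two partners at ωB97M-V/def2-TZVP//B3LYP-D3(BJ)/def2-SVP in the gas phase. The corresponding free energy is a 4.7 kcal/mol barrier in free energy (low modes after Grimme, 1 atm) above the complex of the two partners at ωB97M-V/def2-TZVP//B3LYP-D3(BJ)/def2-SVP in the gas phase. At the level of the geometries, counted from the complex of the two partners the barrier in electronic energy at B3LYP-D3(BJ)/def2-SVP in the gas phase is 10.4 kcal/mol higher than counted from the separated molecules. The depth of the complex is no sharp number here: in a double-zeta basis close partners borrow each other's basis functions, and that lowers both the complex and the transition state by a few kcal/mol against the separated molecules.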